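The bonds to be made and broken, named by atom label, are read from `[NH:8]=[NH+:2][NH-:7].COC(=O)[CH:4]=[CH2:1]>>COC(=O)[C@@H:4]1[NH:7][NH:2][NH:8][CH2:1]1`. As drawn, from left to right, this step is a 1,3-dipolar cycloaddition of an azimine to an alkene. N8-C1 and N7-C4 are new on the product side. N8-N2 drops to a single bond, and C1-C4 drops to a single bond. On the left stands a chain of three nitrogens with one hydrogen each: N8 is doubly bonded to the positively charged N2, which is singly bonded to the negatively charged N7. Its partner is methyl acrylate, whose C1 is a methylene end and whose C4 carries one hydrogen and the methoxycarbonyl group. On the right stands one neutral molecule, a saturated ring of five atoms, three nitrogens and two carbons, in the sequence N7, N2, N8, C1, C4. In this ring C4 is a stereocentre with the configuration as drawn, and it bears the ester group. Only the level of the energy changes: the geometries are those of B3LYP-D3(BJ)/def2-SVP; all energies are electronic energies in the gas phase; each reaction energy is taken between the separate, relaxed molecules of the two sides. This step's reaction energy is -33.2 kcal/mol at B3LYP-D3(BJ)/def2-SVP and -26.9 kcal/mol at B3LYP-D3(BJ)/def2-TZVP, a shift of +6.3 kcal/mol. Among the 232 steps counted for this class, the shift has its median at +10.0 kcal/mol; +8.5 kcal/mol to +11.5 kcal/mol holds eight of ten; this step is among those counted and lies under that span. For a further step of this class, the reaction energy at B3LYP-D3(BJ)/def2-TZVP is estimated as the one at B3LYP-D3(BJ)/def2-SVP plus 10.0 kcal/mol, with a margin of 1.5 kcal/mol (how far the span above reaches from its median); what the margin covers is the shift's spread among the counted steps, not the error of either level. Applied to this step, the rule turns -33.2 kcal/mol into -23.2 kcal/mol (plus 10.0 kcal/mol), where B3LYP-D3(BJ)/def2-TZVP gives -26.9 kcal/mol, a gap of 3.7 kcal/mol, outside the margin.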